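`[H]/N=C(N)/[N:6]=[CH:8]\N`

Note to self on this one: read the drawing slowly before touching any energy. C8 carries H8 and an amino group, and it is joined to N6 by a double bond. N6 has two neighbours, C8 and a carbon that carries an amino group and an imine group. That makes two carbons and four nitrogens in all, with N6 linking the two carbons.

The reaction as drawn is `[H]/N=C(N)/[N:6]=[CH:8]\N>>[H]/N=C(\N)[NH:6][C-:8]=[NH2+]`.

Reading across the arrow, H8 moves from C8 to its neighbour N6. N6-H8 forms, C8-H8 breaks, and C8-N6 drops to a single bond. In the drawn product, C8 has a formal negative charge. The amino nitrogen on C8 now has a double bond to C8 and a formal positive charge. The amino and imine groups on the other carbon look the same on both sides of the arrow. At the transition state the reacting atoms form a ring of three atoms.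

Three questions to carry along: how high the saddle stands, where it lies, and how the two bonds to H8 run.

From the structures alone one would expect a single migration through one saddle, with the whole reorganization in one continuous stage. The forecaster pictured the product as a carbene with nitrogen lone pairs pushing into the empty orbital at C8. Even with that help, the step should still be uphill, since an isolated carbene would be made from a stable conjugated molecule. The forecaster argued that H8 bridging C8 and N6 would add an intrinsic cost on top of that. The barrier should therefore carry both costs. The forecaster concluded that such an uphill step should have a late transition state, with H8 already on its arc toward N6. It reasoned that C8-H8 would change before N6-H8, since the stretching of the breaking bond should start first.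

Now the path itself, from the reactant end. Positions below are counted along the stretch of the path in which the bonds change, and that stretch is a part of the path, with more of it lying beyond. Two conventions go down here, for my later self. For all of these notes, energies are given in electronic energy at B3LYP-D3(BJ)/def2-SVP in the gas phase, unless something else is named, and a barrier is counted from the minimum at the reactant end of the path. Likewise, bond orders are Wiberg bond orders in the IAO basis.

The thing to watch is H8 between its two neighbours, with one distance and one bond order for each. For H8 between C8 and N6, at 5% of the stretch of the path in which the bonds change the electronic energy at B3LYP-D3(BJ)/def2-SVP in the gas phase is 53.3 kcal/mol above the minimum at the reactant end of the path, with N6-H8 at 1.54 Å (bond order 0.06), C8-H8 at 1.15 Å (0.85).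

Where does the transition state lie? The transition state lies at 47% of the stretch of the path in which the bonds change. The blind forecast that the transition state would be late does not hold: judged by how far the bond changes have come, the transition state is central.

How high does the saddle stand? The saddle has a barrier of 75.6 kcal/mol in electronic energy above the minimum at the reactant end of the path at B3LYP-D3(BJ)/def2-SVP in the gas phase. The same geometry at the second level has a barrier of 74.4 kcal/mol in electronic energy above the minimum at the reactant end of the path at ωB97M-V/def2-TZVP//B3LYP-D3(BJ)/def2-SVP in the gas phase. On the height of the saddle, the blind forecast of 67.0 kcal/mol for the barrier in electronic energy above the minimum at the reactant end of the path at B3LYP-D3(BJ)/def2-SVP in the gas phase was 8.6 kcal/mol too low.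

And the two bonds to H8, how do they run along the stretch? C8-H8 is half changed at 46% of the stretch of the path in which the bonds change. Likewise, N6-H8 is half changed at 50% of that stretch. As for the sequence, the blind forecast that C8-H8 would change before N6-H8 along the path stays open: the calculation does not settle it. The forecast that the path would run in one stage holds: along the path the bonds change in one stage.

One more look at the same three atoms, this time on the far side of the saddle. Beyond the saddle, for H8 between C8 and N6, at 88% of the stretch of the path in which the bonds change the electronic energy at B3LYP-D3(BJ)/def2-SVP in the gas phase is 56.5 kcal/mol above the minimum at the reactant end of the path, with N6-H8 at 1.05 Å (bond order 0.79), C8-H8 at 1.57 Å (0.08).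

At 88% of that stretch the path is not yet at its end: the energy there lies 26.4 kcal/mol above the minimum at the product end of the path. The calculation gives a reaction energy in electronic energy between the minima at the two ends of the path at B3LYP-D3(BJ)/def2-SVP in the gas phase that comes to 30.1 kcal/mol.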